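The question is which bonds change in `C/[N:1]=[N+:7](\C)[N-:3]C1CC1.C1[CH:5]=[CH:4]1>>C[N:1]1[N:7](C)[N:3](C2CC2)[C@H:4]2C[C@@H:5]12`, what sits at the reacting atoms, and how high the barrier of this step is. The step drawn here, read from left to right, is a 1,3-dipolar cycloaddition of an azimine to an alkene.

Two bonds have to be made, N1-C5 and N3-C4, and no pair of atoms comes apart. The azimine is a chain of three nitrogens, N1, N7 and N3. N1 carries a methyl group and is drawn with a double bond to N7; N7 carries the second methyl group and the formal positive charge; N3 carries a cyclopropyl group and the formal negative charge. The alkene is cyclopropene: C4 and C5 are joined by the double bond, each carries one hydrogen, and a methylene group bridges them to close the three-membered ring. N1-N7 drops to a single bond, C5-C4 drops to a single bond, and the product has no formal charges. In the product, N1, N7, N3, C4 and C5 make up a five-membered ring, fused along C5-C4 to the three-membered ring.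

Nothing was optimised in a solvent model: the gas-phase geometries are kept, and the energy in such a model is computed on them as they are; barriers are heights above the separated molecules; one level serves throughout, B3LYP-D3(BJ)/def2-SVP, and the energies are electronic. This step has a barrier of 5.6 kcal/mol in the gas phase and one of 7.0 kcal/mol in a conductor-like polarizable continuum model of toluene; the shift with the change of medium is +1.4 kcal/mol. Across the 203 steps counted in this class, the shifts centre on a median of +2.3 kcal/mol, with eight of ten inside +1.0 kcal/mol to +3.5 kcal/mol; this step, itself counted, lies within that span. Should a further step of the class come up, the barrier in the gas phase plus 2.3 kcal/mol serves as the estimate of the one in the conductor-like model of toluene; that estimate has a margin of 1.3 kcal/mol, the farthest that the span runs from its median; the margin tells how well the one medium's barrier can stand in for the other's, nothing on the continuum model's accuracy; more than half of the median shift is margin here (1.3 kcal/mol of 2.3 kcal/mol): the direction carries to a further step, the size much less so. Worked through for this step, 5.6 kcal/mol plus 2.3 kcal/mol equals 7.9 kcal/mol; computed in the conductor-like model of toluene, the barrier is 7.0 kcal/mol; the two lie 0.9 kcal/mol apart, inside the margin; had nothing been added, 1.4 kcal/mol would lie between the two.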